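`C[C@@H:5]1[CH2:6][C:1](c2c(F)c(F)c(F)c(F)c2F)=[N:3]1`

The bonds that change are C6-C5, C6-C1, N3-C5 and C1-N3, in this reaction as drawn: `C[C@@H:5]1[CH2:6][C:1](c2c(F)c(F)c(F)c(F)c2F)=[N:3]1>>C/[CH:5]=[N:3]\[C:1](c1c(F)c(F)c(F)c(F)c1F)=[CH2:6]`. As drawn, from left to right, this step is a four-electron ring opening of a 1-azetine.

Reactant first, for my own later reference. It is a four-membered ring with one nitrogen and three carbons. Going round it by label: C1 is double-bonded to N3, N3 is single-bonded to C5, C5 is single-bonded to C6, and C6 is single-bonded back to C1. C1 bears the pentafluorophenyl group, a benzene ring with fluorine on all five open positions. C5 bears a methyl group and one hydrogen, and it is the one stereocentre of the molecule, drawn with a defined configuration. C6 is a plain methylene, two hydrogens and nothing else. N3 carries nothing beyond its two ring neighbours. Neither side has a formal charge.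

Now the changes. C6-C5 breaks, the one bond lost outright, so the ring opens. C6-C1 rises to a double bond. N3-C5 rises to a double bond. C1-N3 drops to a single bond. Note to self: nothing forms between atoms that were unbonded in the reactant, and the other three changes are all changes of order on bonds already present.

The product, `[CH2:6]=[C:1](/[N:3]=[CH:5]\C)c1c(F)c(F)c(F)c(F)c1F`, is an open chain. C6 is now a terminal methylene on C1. C5 now bears its methyl group, one hydrogen and the double bond to N3, and it has stopped being a stereocentre. That carbon-nitrogen double bond is drawn with the methyl group and C1 on the same side. C1 keeps the pentafluorophenyl group.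

Gas phase, electronic energies, barriers from the reactant at its lowest located minimum; the geometries come from B3LYP-D3(BJ)/def2-SVP. +2.9 kcal/mol: by so much this step's barrier moves from B3LYP-D3(BJ)/def2-SVP, 38.8 kcal/mol, to ωB97M-V/def2-TZVP, 41.7 kcal/mol. The 328 steps of its class computed alike show +3.7 kcal/mol in the median for that change, eight of ten between +2.7 kcal/mol and +5.3 kcal/mol: this step lies inside that span. The barrier at B3LYP-D3(BJ)/def2-SVP with the class's median added came within 1.6 kcal/mol of the barrier at ωB97M-V/def2-TZVP in eight of ten or more of these steps: allow for as much on a next step of the class. Held against this step: the sum, 42.5 kcal/mol, lies 0.8 kcal/mol from the barrier at ωB97M-V/def2-TZVP, 41.7 kcal/mol: inside the allowance.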